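Start with what is drawn. The reactant `C[c:8]1[c:2](C)[c:9](C)[nH][c:3]1N` is a five-membered ring holding one nitrogen with its hydrogen and four carbons. Every carbon carries something. C3, next to the ring nitrogen, bears the amino group. C8, C2 and C9 each bear a methyl group, and C9 is the other neighbour of the ring nitrogen. So both carbons that flank the nitrogen are substituted, one with nitrogen and one with carbon.

The product `C[C:8]1=[C:2](C)[C:9]2(C)N[C:3]12N` has the same atoms joined in a new way. C3-C9 forms, a bond straight across the ring between the two carbons beside the nitrogen. That gives a three-membered ring of C3, C9 and the nitrogen, sharing its carbon-carbon edge with a four-membered ring of C3, C8, C2 and C9. Within the four-membered ring, C3-C8 drops to a single bond and C9-C2 drops to a single bond, while C8-C2 rises to a double bond. The amino group and one methyl group end up on the two carbons shared by both small rings.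

For somebody who reads a barrier in a paper, the practical questions come next. How high is the climb from the flat ring to this bicycle? How does the number look when the same structures are evaluated at other levels? What does the product cost against the starting ring?

A word on conventions comes before any energy: the level is B3LYP-D3(BJ)/def2-SVP in the gas phase and the energies are given in electronic energy, unless something else is named; a barrier is counted from the minimum at the reactant end of the path. The saddle point and the minima on either side of it were optimised there, and every other level is a single point on those structures.

For the barrier, on the geometries optimised at B3LYP-D3(BJ)/def2-SVP, the saddle point's and those of the minima on both sides, the barrier in electronic energy above the minimum at the reactant end of the path in the gas phase comes to 93.8 kcal/mol at B3LYP-D3(BJ)/def2-SVP, 93.8 kcal/mol at B3LYP/def2-SVP, 93.2 kcal/mol at M06-2X/def2-TZVP and 92.3 kcal/mol at ωB97M-V/def2-TZVP.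

The reaction energies are a separate matter. The geometry's own level yields a reaction energy in electronic energy between the minima at the two ends of the path at B3LYP-D3(BJ)/def2-SVP in the gas phase that comes to 75.3 kcal/mol. With the dispersion term left out, the calculation has a reaction energy in electronic energy between the minima at the two ends of the path at B3LYP/def2-SVP//B3LYP-D3(BJ)/def2-SVP in the gas phase that comes to 74.6 kcal/mol. Next comes a reaction energy in electronic energy between the minima at the two ends of the path at M06-2X/def2-TZVP//B3LYP-D3(BJ)/def2-SVP in the gas phase that comes to 70.0 kcal/mol. The remaining level returns a reaction energy in electronic energy between the minima at the two ends of the path at ωB97M-V/def2-TZVP//B3LYP-D3(BJ)/def2-SVP in the gas phase that comes to 68.6 kcal/mol.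

Now the shifts of the barrier against the geometry's own level, in the same order. As for dispersion, at B3LYP-D3(BJ)/def2-SVP, in electronic energy, the D3(BJ) dispersion term moves the barrier, counted from the minimum at the reactant end of the path, by 0.0 kcal/mol, which counts as about the same. In electronic energy in the gas phase, the change from B3LYP-D3(BJ)/def2-SVP to M06-2X/def2-TZVP//B3LYP-D3(BJ)/def2-SVP moves the barrier, counted from the minimum at the reactant end of the path, by 0.6 kcal/mol, which counts as about the same. In electronic energy in the gas phase, the change from B3LYP-D3(BJ)/def2-SVP to ωB97M-V/def2-TZVP//B3LYP-D3(BJ)/def2-SVP lowers the barrier, counted from the minimum at the reactant end of the path, by 1.5 kcal/mol.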